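Notes to self on this step: `C[SiH:5](C)[C:7](c1ccco1)=[O:4]>>C[SiH:5](C)[O:4][C:7]c1ccco1`.

The forecaster pictured Si5 bridging C7 and O4 at once. It reasoned that the C7-O4 bond would lose its double-bond character as the lone pair on O4 took over the binding to silicon.

The step drawn here, read from left to right, is a 1,2-shift of silicon from carbon to oxygen in an acylsilane.

Before any number, the bookkeeping from the drawing. On the left, Si5 carries two methyl groups and a hydrogen and is joined to C7. C7 is the carbonyl carbon: it has a double bond to O4 and a single bond to the furan ring. On the right, Si5 is joined to O4, and C7 has two bonds, one to O4 and one to the ring. The furan ring is a five-membered ring with one oxygen, drawn alike on both sides of the arrow. The changes: Si5-O4 forms, Si5-C7 breaks and C7-O4 drops to a single bond.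

The forecaster expected a strong Si5-O4 bond to take the place of a weaker Si5-C7 bond. It reasoned that making a carbene at C7 would offset that gain and that the step would be uphill. The forecaster concluded that the transition state should resemble the product and should be late. It argued that the furan ring and O4 would both delocalize the empty orbital at C7. The carbene would then be a stabilized species of singlet type. That help should lower the barrier. The forecaster guessed its figure for the barrier from this balance of cost and help. For the geometry, the forecaster expected Si5-C7 to be stretched at the transition state, and it expected Si5-O4 to be already close to its final length. The forecaster argued that this pair of lengths would go with a late transition state.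

Now to the calculation, where the level is ωB97M-V/def2-TZVP//B3LYP-D3(BJ)/def2-SVP in the gas phase and the energies are given in electronic energy, unless something else is named; a barrier is counted from the minimum at the reactant end of the path.

How high is the climb from the reactant end? Across the functionals, the barrier in electronic energy above the minimum at the reactant end of the path in the gas phase, always with the saddle point and the minima on both sides as optimised at B3LYP-D3(BJ)/def2-SVP, comes to 34.7 kcal/mol at B3LYP-D3(BJ)/def2-SVP, 31.4 kcal/mol at B3LYP-D3(BJ)/def2-TZVP, 30.5 kcal/mol at M06-2X/6-31G(d), 30.5 kcal/mol at PBE0-D3(BJ)/def2-TZVP and 28.4 kcal/mol at ωB97M-V/def2-TZVP.

The blind forecast of 28.0 kcal/mol for the barrier in electronic energy above the minimum at the reactant end of the path at ωB97M-V/def2-TZVP//B3LYP-D3(BJ)/def2-SVP in the gas phase lies 0.4 kcal/mol under the calculated value and counts as a hit.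

What does the whole step cost? The two ends of the path are separated by a reaction energy of 21.1 kcal/mol in electronic energy between the minima at the two ends of the path at ωB97M-V/def2-TZVP//B3LYP-D3(BJ)/def2-SVP in the gas phase.

Does a continuum medium move the barrier? For the polar case, going from the gas phase to the SMD (solvation model based on density) continuum model of acetonitrile at B3LYP-D3(BJ)/def2-SVP, in electronic energy, moves the barrier, counted from the reactant at its lowest located minimum, by 0.1 kcal/mol, which counts as about the same. For the other solvent, going from the gas phase to the SMD (solvation model based on density) continuum model of toluene at B3LYP-D3(BJ)/def2-SVP, in electronic energy, moves the barrier, counted from the reactant at its lowest located minimum, by 0.1 kcal/mol, which counts as about the same.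

Then the shape of the route: the path runs in one stage.

Si5-C7 is the bond to look at next. The optimised geometry has an Si5-C7 distance of 1.94 Å at the reactant end of the path. Along the path comes an Si5-C7 distance of 2.01 Å at the transition state.

The forecast of 2.22 Å for Si5-C7 is 0.21 Å longer than the calculated value.

Now Si5-O4, the bond that forms. The other end of the path has an Si5-O4 distance of 1.73 Å at the product end of the path. Set beside it stands an Si5-O4 distance of 1.87 Å at the transition state.

The forecast of 1.92 Å for Si5-O4 is 0.05 Å longer than the calculated value and counts as a hit.

Lengths alone leave the electrons out, so on to the bonding. Charges are IAO charges and bond orders are Wiberg bond orders in the IAO basis, at B3LYP-D3(BJ)/def2-SVP.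

The bonding at the saddle point comes out as Si5-O4 with a bond order of 0.40 at the transition state, Si5-C7 with a bond order of 0.52 and C7-O4 with a bond order of 1.52.

The charges go in pairs, each atom in the reactant beside the same atom at the saddle point. Silicon has a charge of 0.90 e on Si5 at the reactant end of the path and a charge of 1.10 e on Si5 at the transition state. For the carbon, the pair is a charge of 0.09 e on C7 at the reactant end of the path and a charge of -0.01 e on C7 at the transition state. The oxygen shows a charge of -0.40 e on O4 at the reactant end of the path and a charge of -0.47 e on O4 at the transition state.

How far along is the reorganisation? Si5-O4 has made 55% of its change in bond order, and Si5-C7 has made 40% of its change in bond order. The two forming and breaking bonds have made 48% of their change in bond order on average.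

As for the look of the saddle point, the blind forecast that the transition state would be late does not hold: this is a central transition state.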